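In `C[C:7]#[N+:3][C-:5](CC#N)[CH:1]=[CH2:6]>>C[C:7]1=[N:3][C:5](CC#N)=[CH:1][CH2:6]1`, a methyl group sits on C7, and C5 carries a cyanomethyl group. C5 carries a vinyl group as well, made up of C1, which bears one hydrogen, and the methylene end C6. Between C5 and C7 stands N3, singly bonded to C5 and triply bonded to C7. N3 bears a formal plus charge and C5 a formal minus charge, which leaves the molecule neutral overall. The reactant is an open chain with no ring in it, and C6 and C7 are the two atoms that meet. The new bond C7-C6 forms, and no drawn bond breaks. In the same step C7-N3 goes from a triple to a double bond, C1-C6 drops to a single bond, and C5-C1 rises to a double bond. The formal charges on N3 and C5 are gone from the drawing. The product is a neutral ring of five atoms, one of them nitrogen.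

We have computed 42 reactions of this reaction's class ourselves and counted them into a card (a summary in numbers, counted over reactions of one class); as drawn, each of them is a 1,5-electrocyclisation of a C-vinyl nitrile ylide; these reactions all start from a C-vinyl nitrile ylide with methyl on the nitrile carbon and a second group on the carbanion carbon. The level is ωB97M-V/def2-TZVP//B3LYP-D3(BJ)/def2-SVP in the gas phase, the energies are electronic, and a barrier counts from the minimum at the reactant end of the path. 8.9 kcal/mol is the card's median barrier, and 7.8 kcal/mol to 9.3 kcal/mol holds eight of ten of its barriers. For a member left out, the estimate by the others' median lies 0.4 kcal/mol from its calculated barrier on the mean; it comes within two kcal/mol for 98% of the members. Estimated from the other members alone, this reaction's barrier is 8.9 kcal/mol. The calculation on this reaction itself puts the barrier at 8.7 kcal/mol. This reaction's barrier falls inside the span of eight of ten of the card's barriers. Estimate and calculation lie 0.2 kcal/mol apart, the estimate too high; on the mean the card errs by 0.4 kcal/mol, so this miss is the smaller. At the saddle point, for C7-C6 eight of ten of the card's reactions have 2.41 Å to 2.47 Å, the card estimates 2.43 Å, and the calculation gives 2.44 Å.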